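To the forecaster the first thought was that two neighbouring saturated carbons would have to trade their substituents in a single move. The starting material is `CNC(N)COC`, with labels `C[O:4][CH2:2][CH:8](N)[NH:9]C`, and the product is `C[NH:9][CH2:2][CH:8](N)[O:4]C`. The methoxy oxygen O4 sits on the methylene carbon C2. The methylamino nitrogen N9 sits on C8, which also carries a free amino group. On the way to the product C2-O4 breaks and C8-N9 breaks, while C2-N9 forms and C8-O4 forms. The four reacting atoms make up a ring of four atoms at the transition state.

The forecaster reasoned that each migrating group would have to pass through a bridging position between C2 and C8. It reasoned that a four-centre array of this kind should give poor orbital overlap, so that the barrier should lie above that of ordinary polar steps. The forecaster thought that the free amino group could feed its lone pair into C8 as the bond to N9 stretched. It expected the lone pairs on O4 and N9 to help both groups bridge, which should take something off the cost. The forecaster assumed that the gas phase would allow no charge separation, and it expected the barrier to stay high all the same. The forecaster judged that the swap should leave the energy close to where it started, so that the transition state should sit in the middle of the path. It pictured both groups as partway across, with both breaking bonds expected to be stretched past their normal values. The forecaster expected the carbon-nitrogen bond to be the more stretched of the two.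

Now to the optimised structures, beginning with the geometry. The oxygen's old bond starts as C2-O4 measuring 1.41 Å at the reactant end of the path. At the saddle point the calculation finds C2-O4 measuring 2.20 Å at the transition state. On this distance, the forecast of 1.95 Å for C2-O4 came out 0.25 Å too short. The nitrogen's old bond starts as C8-N9 measuring 1.45 Å at the reactant end of the path. The saddle-point geometry shows C8-N9 measuring 1.72 Å at the transition state. The forecast of 2.05 Å for C8-N9 came out 0.33 Å too long. The two new contacts come out as C2-N9 measuring 1.60 Å and C8-O4 measuring 2.50 Å.

Lengths say where the atoms are; how much bonding is left is a separate question. For what comes next, the bond orders are of Wiberg's kind, in the IAO basis and the charges are IAO charges, at B3LYP-D3(BJ)/def2-SVP. On the nitrogen side, C2-N9 has covered 71% of the way to its product bond order at the transition state, and C8-N9 has covered 41% of the way to its product bond order. On the oxygen side, C2-O4 has covered 85% of the way to its product bond order, and C8-O4 has covered 6% of the way to its product bond order. The oxygen carries a charge of -0.39 e on O4 at the reactant end of the path and a charge of -0.74 e on O4 at the transition state. For the nitrogen the same pair is a charge of -0.40 e on N9 at the reactant end of the path and a charge of -0.27 e on N9 at the transition state. On these charges, the forecaster's assumption of no charge separation does not hold. As for the sequence, along the path C8-O4 lags behind C2-O4, and the path runs in one stage. Over the whole set, the four forming and breaking bonds have made 51% of their change in bond order on average at the transition state. Regarding where the saddle point lies, the blind forecast that the transition state would be central holds: the transition state is central.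

What remains is the cost of the climb. For the energies, the level is ωB97M-V/def2-TZVP//B3LYP-D3(BJ)/def2-SVP in the gas phase and the energies are given in electronic energy, unless something else is named; a barrier is counted from the minimum at the reactant end of the path. Between the two minima the calculation gives a reaction energy in electronic energy between the minima at the two ends of the path at ωB97M-V/def2-TZVP//B3LYP-D3(BJ)/def2-SVP in the gas phase that comes to 3.0 kcal/mol. The swap itself has a barrier of 80.3 kcal/mol in electronic energy above the minimum at the reactant end of the path at ωB97M-V/def2-TZVP//B3LYP-D3(BJ)/def2-SVP in the gas phase. Against that figure, the blind forecast of 55.0 kcal/mol for the barrier in electronic energy above the minimum at the reactant end of the path at ωB97M-V/def2-TZVP//B3LYP-D3(BJ)/def2-SVP in the gas phase came out 25.3 kcal/mol too low.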